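`CC(=O)[CH:3]=[N+:6]=[N-:4].CS(=O)(=O)[C:5]#[N:2]`

An acetyl group and a hydrogen atom sit on C3, and a methylsulfonyl group sits on C5, in the reaction `CC(=O)[CH:3]=[N+:6]=[N-:4].CS(=O)(=O)[C:5]#[N:2]>>CC(=O)[C@H:3]1[N:6]=[N:4][N:2]=[C:5]1S(C)(=O)=O`. As drawn, from left to right, this step is a 1,3-dipolar cycloaddition of a diazo compound to a nitrile. The diazo compound `CC(=O)[CH:3]=[N+:6]=[N-:4]` contributes a chain of three reacting atoms: C3, N6 and N4. C3 is double-bonded to N6, and N6 is double-bonded to N4; N6 carries the formal positive charge and N4 the formal negative charge. The carbonyl carbon of the acetyl group is bonded directly to C3, and the methyl group of the acetyl group lies outside the reacting atoms. The nitrile `CS(=O)(=O)[C:5]#[N:2]` contributes two reacting atoms, C5 and N2, joined by a triple bond. C5 is bonded directly to sulfur, which also bears two oxygen atoms and a methyl group; N2 bears no substituent. The two ends of the chain meet the two ends of the triple bond, C3 on C5 and N4 on N2. Two bonds form: C3-C5 and N4-N2. C3-N6 drops to a single bond, and C5-N2 drops to a double bond. N6-N4 is drawn as a double bond on both sides of the reaction. The bonds inside the acetyl and methylsulfonyl groups are drawn unchanged. The product `CC(=O)[C@H:3]1[N:6]=[N:4][N:2]=[C:5]1S(C)(=O)=O` is a five-membered ring of C3, N6, N4, N2 and C5, with three nitrogen atoms in a row and no formal charge. C3 now bears four different groups, namely the hydrogen atom, the acetyl group, N6 and C5, and is drawn with a defined configuration, while C5 bears the methylsulfonyl group and a double bond to N2. Both barriers count from the separated molecules, at B3LYP-D3(BJ)/def2-SVP in the gas phase, with geometries and harmonic frequencies of that level; in this class two molecules meet at the saddle point. Added here is the change in zero-point energy, the energy that a molecule's vibrations keep even at absolute zero. The barrier goes from 4.2 kcal/mol in electronic energy to 5.4 kcal/mol with zero-point energy: by +1.2 kcal/mol. 47 reactions of the class are counted: their median correction is +1.4 kcal/mol, and four of five run from +0.9 kcal/mol to +1.8 kcal/mol. Among these reactions a correction of +1.4 kcal/mol brought the electronic barrier to the one with zero-point energy, within a margin of 0.5 kcal/mol, in at least four cases in five. Here: 5.6 kcal/mol by the sum, 5.4 kcal/mol by the calculation: 0.2 kcal/mol apart, inside the margin.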